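Bonds to make in `FC(F)[C:2]([CH:5]=[C:10]=[O:9])=[O:8].FC(F)(F)[CH:1]=[O:4]>>FC(F)[C:2]1=[CH:5][C:10](=[O:9])[O:4][C@@H:1](C(F)(F)F)[O:8]1`: O8-C1 and C10-O4, both new on the product side. As drawn, from left to right, this step is a [4+2] cycloaddition of an alpha-oxoketene with a carbonyl compound to a 1,3-dioxin-4-one. Bonds to break: none outright, as every pair of atoms bonded on the left is still bonded on the right. The left side has two molecules. One is the alpha-oxoketene: C10 is the ketene carbon, double-bonded to O9 and to C5; C5 carries one hydrogen and is joined to C2; C2 is a ketone carbon with O8 as its carbonyl oxygen and a difluoromethyl group as its remaining substituent. The other is trifluoroacetaldehyde: C1 carries one hydrogen and a trifluoromethyl group and is double-bonded to O4. Between the two sides, O8-C2 drops to a single bond, C5-C10 drops to a single bond, C1-O4 drops to a single bond, and C2-C5 rises to a double bond. The right side is one molecule, with a six-membered ring of C2, C5, C10, O4, C1 and O8. O9 stands outside the ring as a carbonyl oxygen on C10. C1 has four different neighbours, O4, O8, hydrogen and the trifluoromethyl carbon, and is drawn as a stereocentre with a defined configuration. By reaction energy is meant the difference between the separate, relaxed molecules of the two sides; the energies are electronic, in the gas phase; the geometries come from B3LYP-D3(BJ)/def2-SVP and stay the same at both levels. At B3LYP-D3(BJ)/def2-SVP this step's reaction energy is -33.3 kcal/mol; at B3LYP-D3(BJ)/def2-TZVP it is -25.3 kcal/mol: the reaction energy shifts by +8.0 kcal/mol. In this class, with 473 steps counted, the same change of level shifts the reaction energy by +7.6 kcal/mol in the median, by +6.4 kcal/mol to +9.2 kcal/mol in eight of ten; this step, one of those counted, lies inside that span. Given a further step of the class, the class's rule gives its reaction energy at B3LYP-D3(BJ)/def2-TZVP as the one at B3LYP-D3(BJ)/def2-SVP plus 7.6 kcal/mol, with a margin of 1.6 kcal/mol, that span's farthest reach from its median; that margin is on the change of level alone. This step by the rule: -33.3 kcal/mol plus 7.6 kcal/mol comes to -25.7 kcal/mol, against -25.3 kcal/mol at B3LYP-D3(BJ)/def2-TZVP; the difference, 0.4 kcal/mol, is inside the margin. B3LYP-D3(BJ)/def2-TZVP puts this step's reaction energy too high: on the same geometries ωB97M-V/def2-TZVP gives -32.1 kcal/mol.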